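`C[C:3]([CH3:10])=[C:9](C)[CH-:6][N+:4]#[C:1]C#N>>C[C:3](=[CH2:10])/[C:9](C)=[CH:6]\[N:4]=[CH:1]\C#N`

`C[C:3]([CH3:10])=[C:9](C)[CH-:6][N+:4]#[C:1]c1cccc(Cl)c1>>C[C:3](=[CH2:10])/[C:9](C)=[CH:6]\[N:4]=[CH:1]\c1cccc(Cl)c1`

The two reactions shown share their class: either one, taken from left to right as drawn, is a [1,6] shift of hydrogen from a methyl group, cis to the dipole on the far carbon of the vinyl group, to the nitrile carbon of a C-vinyl nitrile ylide, giving a 2-azatriene.

The 3-chlorophenyl member carries a 3-chlorophenyl group on C1 where the cyano member carries a cyano group, and that is the single change between the two reactions. On the left-hand side of each stands the nitrile ylide. There C1 has no hydrogen and is triply bonded to N4, which bears a formal plus charge. C6 bears a formal minus charge and links N4 to C9. C9 is double-bonded to C3, and C3 carries C10, a methyl carbon that holds H10.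

On the right-hand side of each stands the azatriene, which has no formal charges. The H10-C1 bond forms and the H10-C10 bond breaks. C10-C3 rises to a double bond, which makes C10 a methylene end. C9-C6 rises to a double bond, and C3-C9 drops to a single bond. The triple bond to N4 is drawn as a double bond on this side.

The changed group stands directly on C1 on both sides, and C1 is an atom whose bonds change. On the left it is attached to the triply bonded carbon, and on the right to the carbon that holds H10 and the double bond to N4. N4 lies next to C1, and C6, C9, C3 and C10 lie beyond N4 along the chain.

Two reaction energies within 1.0 kcal/mol of each other are too close to call; otherwise the more negative one is named as the lower; both reaction energies are defined alike: the difference between the reactant and the product, each at its lowest located minimum, with the left-hand side subtracted; the reaction energies compared are electronic ones, from the single level B3LYP-D3(BJ)/def2-SVP; reactants and products keep their gas-phase structures, and the solvent model is applied to these in a single-point calculation.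

The cyano member has a reaction energy of -20.3 kcal/mol in the gas phase, the 3-chlorophenyl member one of -25.8 kcal/mol; the two differ by 5.5 kcal/mol, with the 3-chlorophenyl member the lower.

The reaction energies in a conductor-like polarizable continuum model of toluene are -20.0 kcal/mol (the cyano member) and -25.4 kcal/mol (the 3-chlorophenyl member); the 3-chlorophenyl member's reaction energy is the lower of the two, by 5.4 kcal/mol.

The difference, the 3-chlorophenyl member's reaction energy less the cyano member's, is itself a reaction energy: that of a formal exchange, the 3-chlorophenyl member's reaction run forwards and the cyano member's run backwards.

As the medium changes, the cyano member's reaction energy shifts by +0.3 kcal/mol, the 3-chlorophenyl member's by +0.4 kcal/mol; that takes the difference from -5.5 kcal/mol to -5.4 kcal/mol: a change of 0.1 kcal/mol.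

In this class, where 123 pairs of 113 reactions are counted, by size, reaction energies shift by 0.2 kcal/mol in the median and differences change by 0.2 kcal/mol; eight in ten differences change by no more than 0.3 kcal/mol; ranking is possible in the gas phase for 88 pairs: in the conductor-like model of toluene the ranking comes out the same in 82, opposite in none, too close to call in 6; the pairs counted for the class include this pair.

For one more pair from the class, the difference in the conductor-like model of toluene can be put equal to the one in the gas phase, a rule that is off by 0.3 kcal/mol or less eight times out of ten; of the 88 ranked pairs the ranking survives in 82; here the difference is no steadier than a single reaction energy, whose median shift is 0.2 kcal/mol against 0.2 kcal/mol; the 0.3 kcal/mol reflects how the differences scatter, not how accurate the continuum model is.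

In this pair the difference changes by 0.1 kcal/mol, within the rule's 0.3 kcal/mol; in the gas phase as in the conductor-like model of toluene, the lower reaction energy belongs to the 3-chlorophenyl member.

How often such an estimate holds was counted on some computed cases of the class; for further cases it may hold less often.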